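Question: following the step `N#Cc1cccc([C:9]#[N+:3][O-:7])c1.CS[C:1]#[C:2]C>>CS[c:1]1[o:7][n:3][c:9](-c2cccc(C#N)c2)[c:2]1C` from the reactant end to the product end, which bonds form, where does the transition state lie, and how do the new bonds share out the path?

Answer: the left side holds two molecules, `N#Cc1cccc([C:9]#[N+:3][O-:7])c1` and `C[C:2]#[C:1]SC`. In the first, C9 carries a benzene ring, and that ring has a cyano group in the meta position. C9 is triply bonded to N3, which bears a formal positive charge, and N3 is bonded to O7, which bears a formal negative charge. In the second, C1 and C2 are joined by a triple bond; C1 carries the methylthio group through its sulfur, and C2 carries a methyl group. The cyano group is drawn unchanged on both sides. The right side shows one molecule, `CS[c:1]1[o:7][n:3][c:9](-c2cccc(C#N)c2)[c:2]1C`, with a five-membered ring of three carbons, one nitrogen and one oxygen. Reading the labels across the arrow, two bonds form: C9-C2 and O7-C1. The ring runs C1, O7, N3, C9, C2 and back to C1, with the sulfur still on C1, the methyl group still on C2 and the benzene ring still on C9.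

The step drawn here, read from left to right, is a 1,3-dipolar cycloaddition of a nitrile oxide to an alkyne.

From here on the account draws on the calculation. The level is B3LYP-D3(BJ)/def2-SVP in the gas phase, the energies are given in electronic energy and a barrier is counted from the complex of the two partners, unless something else is named. Bond orders are Wiberg bond orders in the IAO basis.

Where on the path does the transition state lie? 12% of the stretch of the path in which the bonds change lies before the transition state. For the bonds C9-C2 and O7-C1, once 12% of the stretch of the path in which the bonds change lies behind, the electronic energy at B3LYP-D3(BJ)/def2-SVP in the gas phase has come to 19.4 kcal/mol above the complex of the two partners; C9-C2 measures 1.96 Å (bond order 0.40), O7-C1 measures 3.43 Å (0.11).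

How high is the barrier? The calculation gives a 19.4 kcal/mol barrier in electronic energy above the complex of the two partners at B3LYP-D3(BJ)/def2-SVP in the gas phase. Beside it, the computed profile also yields a 25.7 kcal/mol barrier in electronic energy above the complex of the two partners at ωB97M-V/def2-TZVP//B3LYP-D3(BJ)/def2-SVP in the gas phase.

Is the transition state early or late? Early or late is judged here by the bond orders: on average the two forming bonds have come 21% of their way at the transition state (early under 40%, late over 60%), which makes it early; the place on the way, in per cent of the stretch, is a second measure.

Do the two new bonds change together or one after the other? Along the path O7-C1 lags behind C9-C2. The path runs in two stages through a single transition state, with no minimum between them.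

By what point has each new bond come to the middle of its change? C9-C2 has made half of its change by 18% of the stretch of the path in which the bonds change, and O7-C1 has made half of its change by 81% of that stretch.

The bonds to read again are C9-C2 and O7-C1: once 99% of the stretch of the path in which the bonds change lies behind, the electronic energy at B3LYP-D3(BJ)/def2-SVP in the gas phase has come to 37.5 kcal/mol below the complex of the two partners; C9-C2 measures 1.45 Å (bond order 1.15), O7-C1 measures 1.45 Å (1.02).

The path goes on beyond the point at 99% of that stretch: the energy there is still 31.9 kcal/mol above the minimum at the product end of the path. The step comes out with a -69.4 kcal/mol reaction energy in electronic energy between the minima at the two ends of the path at B3LYP-D3(BJ)/def2-SVP in the gas phase.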